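Look at what sits on the reacting atoms in `[CH2:3]=[CH:5][O:6][CH2:7][C:9](=[CH2:1])SC` and `[CH2:3]=[CH:5][O:6][CH2:7][C:9](=[CH2:1])C(C)(C)C`. C1, C7 and C3 are bare methylene carbons, C5 carries one hydrogen, and O6 links C5 to C7. The one substituent in the reacting frame stands on C9, the middle carbon of the allyl part. That group is methylthio in one member and tert-butyl in the other. Both members run the same rearrangement, drawn here for the methylthio case: `CS[C:9]([CH2:7][O:6][CH:5]=[CH2:3])=[CH2:1]>>CS[C:9](=[CH2:7])[CH2:1][CH2:3][CH:5]=[O:6]`. C3-C1 forms and O6-C7 breaks. C5-O6 rises to a double bond and C3-C5 drops to a single bond, while C7-C9 rises to a double bond and C9-C1 drops to a single bond. C9 makes and breaks no bond outright, and it stands next to both C1 and C7.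

The forecaster reasoned that C9 would take on allyl-like and partly radical character at the transition state. It reasoned that a methylthio group should stabilise such a centre through its polarisable sulfur, and that a tert-butyl group would give only weak help. The forecaster concluded that the methylthio member would have the lower barrier; it also guessed a size for the gap between the two.

What follows is electronic energy at ωB97M-V/def2-TZVP on geometries from B3LYP-D3(BJ)/def2-SVP in the gas phase wherever nothing else is named, with each barrier counted from the reactant at its lowest located minimum. On the order of the two members, the blind forecast that the methylthio member would have the lower barrier holds: the barrier in electronic energy above the reactant at its lowest located minimum at ωB97M-V/def2-TZVP//B3LYP-D3(BJ)/def2-SVP in the gas phase for the tert-butyl member, 33.2 kcal/mol, is higher than that for the methylthio member, 31.7 kcal/mol. The blind forecast of 2.0 kcal/mol for the gap by which the methylthio member would lie below the other, both barriers taken in electronic energy above the reactant at its lowest located minimum at ωB97M-V/def2-TZVP//B3LYP-D3(BJ)/def2-SVP in the gas phase, came out 0.5 kcal/mol too large, which counts as a hit. Going from tert-butyl to methylthio on C9, the barrier in electronic energy above the reactant at its lowest located minimum at ωB97M-V/def2-TZVP//B3LYP-D3(BJ)/def2-SVP in the gas phase of the methylthio member lies 1.5 kcal/mol below that of the tert-butyl member.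

Now the transition states, one member at a time. Each has its six reacting atoms in a chair ring. The two bonds to ask about are O6-C7 and C3-C1, each with one end on a neighbour of C9. The calculation gives lengths of 2.34 Å for C3-C1 and 1.89 Å for O6-C7 at the transition state of the methylthio member. The tert-butyl group on C9 comes with lengths of 2.35 Å for C3-C1 and 1.94 Å for O6-C7 at the transition state of the tert-butyl member. Taking the breaking bond alone, O6-C7 at the transition state of the methylthio member, 1.89 Å, is shorter than that bond at the transition state of the tert-butyl member, 1.94 Å.

The bond orders are of Wiberg's kind, in the IAO basis, at B3LYP-D3(BJ)/def2-SVP. The two members are about the same in the C3-C1 distance, the mean share of their change in bond order that the two forming and breaking bonds have made and the synchronicity, all at the transition state. Within each member, O6-C7 is further along than C3-C1 at the transition state of the methylthio member, and at the transition state of the tert-butyl member, C3-C1 is less advanced than O6-C7. On the position along the path, the transition state is central in both members.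

Then comes the end of the step. Both products, `[CH2:7]=[C:9]([CH2:1][CH2:3][CH:5]=[O:6])SC` and `[CH2:7]=[C:9]([CH2:1][CH2:3][CH:5]=[O:6])C(C)(C)C`, have the aldehyde at C5 and keep their group on C9, which now holds its double bond to C7. For the energy of the whole step, the reaction energy in electronic energy between the separate, relaxed molecules of the two sides at ωB97M-V/def2-TZVP//B3LYP-D3(BJ)/def2-SVP in the gas phase for the tert-butyl member, -17.2 kcal/mol, is higher than that for the methylthio member, -19.2 kcal/mol.

Back at the two barriers, the barrier in electronic energy above the reactant at its lowest located minimum at B3LYP-D3(BJ)/def2-SVP in the gas phase for the tert-butyl member, 28.3 kcal/mol, is higher than that for the methylthio member, 26.4 kcal/mol.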